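What can be read off the drawings? Both rings, `[O:6]=[C:10]1[O:3][C:9](Br)=[C:5](Cl)[C:4]1=[O:8]` and `CC(C)[C:9]1=[C:5](Cl)[C:4](=[O:8])[C:10](=[O:6])[O:3]1`, have five ring atoms: C4, C5, C9, O3 and C10. C10 carries O6 as a carbonyl oxygen, C4 carries O8 in the same way, and C5 bears a chlorine in both. The one change stands on C9, which holds a bromine in the bromo member and an isopropyl group in the isopropyl member. What must happen is also on the page: O3-C10 and C10-C4 break, and C10 leaves with O6 as carbon monoxide. For the bromo member the whole change is written `Cl[C:5]1=[C:9](Br)[O:3][C:10](=[O:6])[C:4]1=[O:8]>>[O+:6]#[C-:10].Cl[C:5]([C:9](Br)=[O:3])=[C:4]=[O:8]`. Is the varied group on a reacting atom? C9 belongs to neither breaking bond, yet O3-C9 rises to a double bond and C5-C9 drops to a single bond, both at C9, while elsewhere C4-C5 rises to a double bond and O6-C10 to a triple bond.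

What might such a change do to the barrier? The forecaster reasoned that an isopropyl group would feed electron density into C9 as its bond to O3 took on double-bond character. It reasoned that a bromine would withdraw electrons from C9 and that the carbonyl it produced would be less stabilized. The forecaster concluded that the isopropyl member should have the lower barrier, and it guessed a figure for the gap.

Unless something else is named, an energy here is an electronic energy at ωB97M-V/def2-TZVP on geometries from B3LYP-D3(BJ)/def2-SVP in the gas phase, and a barrier is counted from the reactant at its lowest located minimum. The blind forecast that the isopropyl member would have the lower barrier does not hold: the barrier in electronic energy above the reactant at its lowest located minimum at ωB97M-V/def2-TZVP//B3LYP-D3(BJ)/def2-SVP in the gas phase for the bromo member, 22.6 kcal/mol, is lower than that for the isopropyl member, 31.0 kcal/mol. As for the size of the difference, the blind forecast of 2.5 kcal/mol for the gap by which the isopropyl member would lie below the other, both barriers taken in electronic energy above the reactant at its lowest located minimum at ωB97M-V/def2-TZVP//B3LYP-D3(BJ)/def2-SVP in the gas phase, came out 10.9 kcal/mol too large. From one member to the other, the barrier in electronic energy above the reactant at its lowest located minimum at ωB97M-V/def2-TZVP//B3LYP-D3(BJ)/def2-SVP in the gas phase of the bromo member lies 8.4 kcal/mol below that of the isopropyl member.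

Two barriers leave a question open: what do the bonds look like at each saddle point? By bond order is meant the Wiberg bond order in the IAO basis, at B3LYP-D3(BJ)/def2-SVP. O3 is the ring neighbour of C9. The bond to ask about now is O3-C10. How long is it in each member? O3-C10 at the transition state of the bromo member, 2.20 Å, is longer than that bond at the transition state of the isopropyl member, 2.16 Å. And how far has its bond order moved? The share of its change in bond order that O3-C10 has made at the transition state of the isopropyl member, 81%, and that at the transition state of the bromo member, 84%, are about the same.

The other breaking bond is C10-C4. What is its length at the saddle point? C10-C4 at the transition state of the bromo member, 2.00 Å, is shorter than that bond at the transition state of the isopropyl member, 2.16 Å. What share of its change has it made? The share of its change in bond order that C10-C4 has made at the transition state of the isopropyl member, 66%, is larger than that at the transition state of the bromo member, 53%. How do the two breaking bonds stand against each other within the bromo member? O3-C10 is further along than C10-C4 at the transition state of the bromo member. Where on the path do the saddle points sit? The transition state is late in both members.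

What remains is where the step ends, once the molecules have separated. The reaction energy in electronic energy between the separate, relaxed molecules of the two sides at ωB97M-V/def2-TZVP//B3LYP-D3(BJ)/def2-SVP in the gas phase for the bromo member, 6.5 kcal/mol, is lower than that for the isopropyl member, 19.0 kcal/mol. Does the C10-C4 distance at the transition state go along with the barrier here?

In this pair the lower barrier in electronic energy above the reactant at its lowest located minimum at ωB97M-V/def2-TZVP//B3LYP-D3(BJ)/def2-SVP in the gas phase goes with the shorter C10-C4 distance at the transition state.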